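Bonds to make, reading `CC/[CH:9]=[N+:6](/C)[O-:4].COC(=O)O[CH:1]=[CH2:3]>>CC[C@@H:9]1[N:6](C)[O:4][C@@H:1](OC(=O)OC)[CH2:3]1` from left to right: C9-C3 and O4-C1. On the same drawing, C9-N6 drops to a single bond, and C3-C1 drops to a single bond. No atom pair loses its bond altogether in the drawing.

Partner by partner, then. The nitrone `CC/[CH:9]=[N+:6](/C)[O-:4]` has C9 and N6 joined by the double bond, and C9 also carries an ethyl group and one hydrogen. N6 carries a methyl group and the formal plus charge, and O4 is bonded to N6 and has the formal minus charge. The alkene `COC(=O)O[CH:1]=[CH2:3]` has C1 and C3 joined by the double bond. C3 is the methylene end. C1 carries one hydrogen and the methoxycarbonyloxy group, attached through its oxygen. So the new links run from C9 to the methylene end and from O4 to the substituted carbon.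

The product `CC[C@@H:9]1[N:6](C)[O:4][C@@H:1](OC(=O)OC)[CH2:3]1` has a five-membered ring, running C9, N6, O4, C1, C3 and back to C9. Both formal charges are gone. The methoxycarbonyloxy group is still on C1 and the ethyl group is still on C9. The transition state is the endo one, and there the reacting atoms form a ring of five atoms.

As drawn, from left to right, this step is a 1,3-dipolar cycloaddition of a nitrone to an alkene.

The path has a single stage.

Conventions for these notes: the level is B3LYP-D3(BJ)/def2-SVP in the gas phase, the energies are given in electronic energy and a barrier is counted from the complex of the two partners, unless something else is named. For the bonds, the bond orders are of Wiberg's kind, in the IAO basis.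

Now the path, keeping my eyes on the pairs C9 and C3, O4 and C1. For those two pairs, at 1% of the stretch of the path in which the bonds change, the electronic energy at B3LYP-D3(BJ)/def2-SVP in the gas phase is 8.9 kcal/mol above the complex of the two partners, with C9-C3 at 2.77 Å (bond order 0.05), O4-C1 at 2.60 Å (0.05).

Where does the transition state lie?

49% of the stretch of the path in which the bonds change lies before the transition state.

And how far have the forming bonds C9-C3 and O4-C1 come there?

The two forming bonds have made 38% of their change in bond order at the transition state, on average: by that measure (under 40% early, over 60% late) it is early; where it lies on the way, in per cent of the stretch, is another measure.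

How high is that transition state?

The climb comes out as a barrier that comes to 20.1 kcal/mol in electronic energy above the complex of the two partners at B3LYP-D3(BJ)/def2-SVP in the gas phase. Beside it stands a barrier that comes to 23.6 kcal/mol in electronic energy above the complex of the two partners at ωB97M-V/def2-TZVP//B3LYP-D3(BJ)/def2-SVP in the gas phase.

What do C9-C3 and O4-C1 look like at the middle of the stretch?

At 50% of the stretch of the path in which the bonds change, the electronic energy at B3LYP-D3(BJ)/def2-SVP in the gas phase is 20.1 kcal/mol above the complex of the two partners, with C9-C3 at 2.12 Å (bond order 0.44), O4-C1 at 2.13 Å (0.34).

At 50% of that stretch the path is not yet at its end: the energy there lies 41.7 kcal/mol above the minimum at the product end of the path.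

The calculation finds a reaction energy that comes to -21.6 kcal/mol in electronic energy between the minima at the two ends of the path at B3LYP-D3(BJ)/def2-SVP in the gas phase.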